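`Cl[c:3]1o[cH:5][cH:6][cH:7]1.C/[CH:2]=[CH:4]/C#N>>C[C@@H:2]1[C@@:3]2(Cl)O[C@H:5]([CH:6]=[CH:7]2)[C@H:4]1C#N`

`CO[c:3]1o[cH:5][cH:6][cH:7]1.C/[CH:2]=[CH:4]/C#N>>CO[C@:3]12O[C@H:5]([CH:6]=[CH:7]1)[C@@H:4](C#N)[C@@H:2]2C`

As drawn, from left to right, either reaction is a Diels-Alder reaction.

One group separates the two structures: the chloro member carries a chlorine atom on C3 of the furan, and the methoxy member carries a methoxy group on that same carbon. Each furan is a five-membered ring in which the oxygen stands between C3 and C5, and C6 and C7 are the two inner carbons. This ring is the diene, drawn with double bonds at C3-C7 and C6-C5. The partner is the same in both reactions: a trans alkene with a double bond at C2-C4, a methyl group on C2 and a cyano group on C4. Two new bonds form, C3-C2 and C5-C4, and no bond breaks outright. C3-C7, C6-C5 and C2-C4 each drop to a single bond, and C7-C6 rises to a double bond. The changed group therefore stands directly on a reacting atom, one end of the new bond C3-C2. Each product is a bridged bicycle: a six-membered carbon ring running through C2, C3, C7, C6, C5 and C4, spanned by the oxygen between C3 and C5. The chlorine atom or methoxy group remains on the bridgehead C3.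

All barriers here are electronic energies from one level, B3LYP-D3(BJ)/def2-SVP; each structure is the one optimised in the gas phase, and the solvent model is laid on it by a single point; a gap is called only where it is larger than 1.0 kcal/mol; the two barriers have one kind of zero: the separated molecules. The chloro member comes to a barrier of 17.5 kcal/mol in the gas phase, the methoxy member to one of 17.2 kcal/mol, a gap of 0.3 kcal/mol: too close to call. In a conductor-like polarizable continuum model of acetonitrile, the chloro member has a barrier of 17.1 kcal/mol and the methoxy member one of 18.5 kcal/mol: the two lie 1.4 kcal/mol apart, and the chloro member has the lower barrier. Set against the gas phase, the conductor-like model of acetonitrile moves the chloro member's barrier by -0.4 kcal/mol and the methoxy member's by +1.3 kcal/mol; the gap, the methoxy member's barrier less the chloro member's, goes from -0.3 kcal/mol to +1.4 kcal/mol: a move of 1.7 kcal/mol. Among 3,459 counted pairs that 3,704 reactions of the class form, 0.8 kcal/mol is the median size of a barrier's move and 0.4 kcal/mol that of a gap's; eight of ten gaps move by 1.0 kcal/mol or less; the order that is called in the gas phase, in 2,014 pairs, stands in the conductor-like model of acetonitrile in 1,714, is turned round in 3 and is too close to call in 297; the count holds this pair too. Should a further pair of this class come up, the gap in the conductor-like model of acetonitrile is estimated as the gap in the gas phase, plus or minus 1.0 kcal/mol in eight cases of ten; a barrier by itself moves by 0.8 kcal/mol in the median, at least twice as far as a gap (0.4 kcal/mol); the 1.0 kcal/mol comes from the spread of the gaps' moves and holds nothing of the error of the continuum model. With 1.7 kcal/mol, the move of this pair's gap lies beyond the 1.0 kcal/mol that eight of ten keep; too close to call in the gas phase, the pair's order is called in the conductor-like model of acetonitrile: the chloro member has the lower barrier.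

How often such an estimate holds was counted on some computed cases of the class; for further cases it may hold less often.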